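`O=[S:5]1(=O)[CH2:3][C:2](Cl)=[C:4](C(F)F)[CH2:8]1`

Chlorine on C2 and a difluoromethyl group on C4 are the two substituents on the carbon-carbon double bond of the five-membered ring in `O=[S:5]1(=O)[CH2:3][C:2](Cl)=[C:4](C(F)F)[CH2:8]1>>O=[S:5]=O.FC(F)[C:4]([C:2](Cl)=[CH2:3])=[CH2:8]`. The step drawn here, read from left to right, is a cheletropic loss of sulfur dioxide from a 3-sulfolene to a diene.

The ring of the reactant runs from S5 through C3, C2, C4 and C8 and back to S5. S5 carries two doubly bonded oxygen atoms, and its two ring neighbours are the methylene carbons C3 and C8. C3 is attached to C2, the ring carbon that holds the chlorine. C8 is attached to C4, the ring carbon that holds the difluoromethyl group, whose own carbon carries two fluorines and one hydrogen. The two carbons bound to sulfur are distinct as drawn: one is a neighbour of the chlorine-bearing carbon, the other a neighbour of the carbon with the fluorinated group.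

Two bonds break in this step, C3-S5 and C8-S5, and both belong to the same sulfur atom, which departs with its two oxygens as sulfur dioxide, `O=S=O`. C3-C2 rises to a double bond, C4-C8 rises to a double bond, and C2-C4 drops to a single bond. The diene `[CH2:3]=[C:2](Cl)[C:4](=[CH2:8])C(F)F` is an open chain in which C3 and C8 are terminal methylene ends, C2 bears the chlorine and C4 bears the difluoromethyl group.

On geometries from B3LYP-D3(BJ)/def2-SVP throughout: electronic energies in the gas phase, with barriers from the reactant at its lowest located minimum. The barrier of this step: 21.4 kcal/mol at B3LYP-D3(BJ)/def2-SVP; 35.1 kcal/mol at ωB97M-V/def2-TZVP; the move, +13.7 kcal/mol. Over 477 steps of the class, computed alike, that change has a median of +14.2 kcal/mol; its middle eight tenths run from +13.2 kcal/mol to +15.4 kcal/mol: this step lies inside that span. The barrier at B3LYP-D3(BJ)/def2-SVP with the class's median added came within 1.2 kcal/mol of the barrier at ωB97M-V/def2-TZVP in eight of ten or more of these steps: allow for as much on a next step of the class. For this step the sum is 35.6 kcal/mol and the barrier at ωB97M-V/def2-TZVP 35.1 kcal/mol: 0.5 kcal/mol apart, within the allowance.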